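Read the drawings before trusting any energy. In both reactions the same partner, `[CH:7]#[N+:8][NH-:6]`, meets a terminal alkyne: `[CH:2]#[C:3]c1ccc(OC)cc1` in one member and `[CH:2]#[C:3]B(OC)OC` in the other. C3, the inner alkyne carbon, carries the 4-methoxyphenyl group or the dimethoxyboryl group; C2, the end carbon, carries hydrogen in both members. Two bonds form, C7-C3 and N6-C2, and the reacting atoms make a ring of five. The varied group sits directly on C3, one end of the new bond C7-C3, and C2 stands next to it.

What should such a swap do to the barrier? The forecaster reasoned that the partner common to both would donate electrons and that the barrier should fall as the alkyne became a better acceptor. It thought the methoxy group would push electron density through the ring into the triple bond and make that alkyne a poorer acceptor. The forecaster argued that the empty p orbital on boron would still pull density out of the triple bond despite the feed from the two oxygens. The forecaster expected the dimethoxyboryl member to have the lower barrier and guessed a size for the gap.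

The level is ωB97M-V/def2-TZVP//B3LYP-D3(BJ)/def2-SVP in the gas phase and the energies are given in electronic energy, unless something else is named; a barrier is counted from the complex of the two partners. The blind forecast that the dimethoxyboryl member would have the lower barrier holds: the barrier in electronic energy above the complex of the two partners at ωB97M-V/def2-TZVP//B3LYP-D3(BJ)/def2-SVP in the gas phase for the dimethoxyboryl member, 9.8 kcal/mol, is lower than that for the 4-methoxyphenyl member, 13.6 kcal/mol. Now the size of the gap: the blind forecast of 3.0 kcal/mol for the gap by which the dimethoxyboryl member would lie below the other, both barriers taken in electronic energy above the complex of the two partners at ωB97M-V/def2-TZVP//B3LYP-D3(BJ)/def2-SVP in the gas phase, came out 0.8 kcal/mol too small, which counts as a hit. Across the swap on C3, the barrier in electronic energy above the complex of the two partners at ωB97M-V/def2-TZVP//B3LYP-D3(BJ)/def2-SVP in the gas phase of the dimethoxyboryl member lies 3.8 kcal/mol below that of the 4-methoxyphenyl member.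

A barrier alone says nothing about the atoms, so the transition state has to be examined next. Bond orders are Wiberg bond orders in the IAO basis and charges are IAO charges, at B3LYP-D3(BJ)/def2-SVP.

What charge does C3, the atom that carries the group, hold there? The charge on C3 at the transition state of the 4-methoxyphenyl member, -0.06 e, is more positive than that at the transition state of the dimethoxyboryl member, -0.18 e. And its neighbour C2? The charge on C2 at the transition state of the dimethoxyboryl member, -0.17 e, is more positive than that at the transition state of the 4-methoxyphenyl member, -0.21 e. N6 is the atom that closes onto C2. Its charge needs checking too: the 4-methoxyphenyl member has -0.35 e on N6 at the transition state of the 4-methoxyphenyl member, and the dimethoxyboryl member has -0.33 e on N6 at the transition state of the dimethoxyboryl member.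

How far has each new bond come within one member? At the transition state of the 4-methoxyphenyl member, C7-C3 and N6-C2 are about equally far along. At the transition state of the dimethoxyboryl member, N6-C2 and C7-C3 are about equally far along. How evenly do the bonds change, then, on the finer measure? The synchronicity at the transition state of the 4-methoxyphenyl member, 0.95, is larger than that at the transition state of the dimethoxyboryl member, 0.86. Two quantities remain to be set side by side. The two members are about the same in the mean share of their change in bond order that the two forming bonds have made and the charge on C7, all at the transition state.

Where on the path does the saddle point lie? The transition state is early in both members. And where does the step end? The reaction energy in electronic energy between the minima at the two ends of the path at ωB97M-V/def2-TZVP//B3LYP-D3(BJ)/def2-SVP in the gas phase for the 4-methoxyphenyl member, -106.4 kcal/mol, is lower than that for the dimethoxyboryl member, -104.3 kcal/mol.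

One last check: what do the barriers look like at the level of the geometries? The 4-methoxyphenyl member has a 12.2 kcal/mol barrier in electronic energy above the complex of the two partners at B3LYP-D3(BJ)/def2-SVP in the gas phase for the 4-methoxyphenyl member. The dimethoxyboryl member comes to a 7.7 kcal/mol barrier in electronic energy above the complex of the two partners at B3LYP-D3(BJ)/def2-SVP in the gas phase for the dimethoxyboryl member.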